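Which groups sit on or next to the reacting atoms can be read off the reaction as drawn: `CC(C)O[C:10]1=[CH:7][C@H:6]2[CH2:1][CH2:9][C@@H:5]1[C:11](C#N)=[C:8]2C#N>>CC(C)O[c:10]1[cH:7][cH:6][c:8](C#N)[c:11](C#N)[cH:5]1.[CH2:1]=[CH2:9]`. The step drawn here, read from left to right, is a retro-Diels-Alder loss of an alkene from a bicyclooctadiene to an arene.

What is the molecule on the left? It is a bicyclic diene with two bridgehead carbons, C5 and C6, each carrying one hydrogen. Three bridges join them. One runs through C10 and C7, with C7-C10 drawn double; C10 carries the isopropoxy group through its oxygen, and C7 carries one hydrogen. Another runs through C11 and C8, with C11-C8 drawn double and one cyano group on each of these two carbons. The third is a saturated link of two methylene carbons, with C1 bonded to C6 and C9 bonded to C5.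

What stands beside the bridgeheads? The neighbours of C5 are C10, with the isopropoxy group, and C11, with a cyano group. The neighbours of C6 are C7, with its hydrogen, and C8, with a cyano group.

What stands on the right? There are two separate molecules. One is ethene, made of C1 and C9. The other is the arene, with its two cyano groups on adjacent ring carbons; C10 lies para to C8 and meta to C11.

Which bonds are gone, and which are new? Two bonds break, C6-C1 and C5-C9, and no pair of atoms becomes newly bonded. C9-C1 rises to a double bond. C6-C7, C6-C8, C10-C5 and C5-C11 gain double-bond character in the arene ring. C7-C10 and C11-C8, drawn double on the left, are ring bonds of the arene on the right.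

The comparison is of electronic energies in the gas phase; a reaction energy is the difference between the separate, relaxed molecules of the two sides; the geometries come from B3LYP-D3(BJ)/def2-SVP and stay the same at both levels. At B3LYP-D3(BJ)/def2-SVP this step's reaction energy is 3.8 kcal/mol; at ωB97M-V/def2-TZVP it is 6.7 kcal/mol; that is a shift of +2.9 kcal/mol. Among the 149 steps counted for this class, the same change of level shifts the reaction energy by +3.6 kcal/mol in the median, by +2.4 kcal/mol to +5.3 kcal/mol in eight of ten; this step, one of those counted, lies inside that span. Given a further step of the class, add 3.6 kcal/mol to its reaction energy at B3LYP-D3(BJ)/def2-SVP to estimate the one at ωB97M-V/def2-TZVP, with a margin of 1.7 kcal/mol, that span's farthest reach from its median; the margin is on the shift between the two levels alone, not on how accurate either level is. Applied to this step, the rule turns 3.8 kcal/mol into 7.4 kcal/mol (plus 3.6 kcal/mol); the value computed at ωB97M-V/def2-TZVP is 6.7 kcal/mol; the difference, 0.7 kcal/mol, is inside the margin.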